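`COC(=O)[C:1]1=[C:7](C(F)F)[CH2:9][N:3]=[N:5][CH2:4]1`

What happens to the bonds of this ring when it gives up dinitrogen, and what barrier do two kinds of calculation give for that step?

The methyl ester group sits on C1 and the difluoromethyl group on C7 in the reaction as drawn: `COC(=O)[C:1]1=[C:7](C(F)F)[CH2:9][N:3]=[N:5][CH2:4]1>>COC(=O)[C:1]([C:7](C(F)F)=[CH2:9])=[CH2:4].[N:3]#[N:5]`. The step drawn here, read from left to right, is a retro-Diels-Alder loss of dinitrogen from a 3,6-dihydropyridazine to a diene.

Take the reactant, `COC(=O)[C:1]1=[C:7](C(F)F)[CH2:9][N:3]=[N:5][CH2:4]1`, piece by piece. It is a six-membered ring of four carbons and two nitrogens, running C1, C7, C9, N3, N5, C4 and back to C1. C1 and C7 share the ring's carbon-carbon double bond, and each carries its substituent and no hydrogen. C9 and C4 are methylene carbons, each holding two hydrogens; C9 is bonded to C7, and C4 to C1. N3 and N5 share the ring's other double bond and carry no substituent. Each nitrogen is bonded to one methylene carbon: N3 to C9, N5 to C4. The ester group therefore stands on the ring carbon next to C4, and the difluoromethyl group on the ring carbon next to C9.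

Two bonds break, C9-N3 and C4-N5, and with them the ring is gone. C9-C7 rises to a double bond, C1-C4 rises to a double bond, and C7-C1 drops to a single bond. N5-N3 rises to a triple bond, and the two nitrogens leave as dinitrogen, `N#N`. The other product, `[CH2:4]=[C:1]([C:7](=[CH2:9])C(F)F)C(=O)OC`, is an open chain whose two new double bonds end in the methylene groups C9 and C4, with the difluoromethyl group on C7 and the ester group on C1.

Electronic energies in the gas phase, barriers from the reactant at its lowest located minimum; both levels on geometries from B3LYP-D3(BJ)/def2-SVP. Between M06-2X/def2-TZVP and ωB97M-V/def2-TZVP this step's barrier moves by +1.5 kcal/mol: from 11.5 kcal/mol to 13.0 kcal/mol. For that change the class's median is +1.1 kcal/mol over 326 steps computed alike; eight of ten lie between +0.9 kcal/mol and +1.5 kcal/mol; this step lies at the upper edge of that span. Add the class's median to a barrier at M06-2X/def2-TZVP: in eight of ten or more of these steps the sum lay within 0.4 kcal/mol of the barrier at ωB97M-V/def2-TZVP; on a next step of the class allow for as much. This step's own sum, 12.6 kcal/mol, misses its barrier at ωB97M-V/def2-TZVP by 0.4 kcal/mol: within the allowance.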